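Groups on the reacting atoms, read off the drawing: in `[H]/N=[C:9](/C)[N:8](C)/[N:5]=[CH:1]/C>>[H]/N=[C:9](C)\[N+:5](=[CH:1]/C)[N-:8]C`, C9 bears a methyl group and a double bond to a nitrogen with one hydrogen, N8 bears a methyl group, and C1 bears a methyl group and one hydrogen. A class means here the same pattern of bonds that form, break or change their order, between the same elements; its members are steps of two public data sets, computed anew.

Note to self, the reactant: one neutral open-chain molecule, no ring, no formal charge anywhere. Its backbone runs C1, N5, N8, C9. C1 and N5 share a double bond, N5 and N8 a single bond, N8 and C9 a single bond. So one end is a hydrazone, and C9, with its two nitrogens, is an amidine carbon. N5 has no group of its own: its only neighbours are C1 and N8. N8 has three single bonds, to N5, to C9 and to its methyl group.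

Now the change. One molecule goes in, one comes out, with the same atoms. C9-N5 forms. N8-C9 breaks. So C9 swaps one nitrogen neighbour for another, from N8 to N5, and carries its methyl group and its double bond to the hydrogen-bearing nitrogen with it. N5 and N8 stay joined by a single bond, which means the shift runs across that one bond. No hydrogen changes place. C1-N5 is drawn as a double bond on both sides of the arrow.

New in the product: N5 has three neighbours, C1, N8 and C9, and a formal positive charge, while N8 has two, N5 and its methyl group, and a formal negative charge. The two charges sit on adjacent atoms, and the molecule is still open-chain and neutral overall.

Geometries from B3LYP-D3(BJ)/def2-SVP; on them electronic energies in the gas phase, barriers from the minimum at the reactant end of the path. At B3LYP/def2-SVP this step's barrier is 60.0 kcal/mol, at B3LYP-D3(BJ)/def2-SVP 60.0 kcal/mol: a move by 0.0 kcal/mol. Its class, 59 steps computed alike, has a median of +0.3 kcal/mol for that change, with eight of ten from -0.6 kcal/mol to +0.7 kcal/mol: this step lies inside that span. The class's median move, +0.3 kcal/mol, is small: what counts on a next step of this class computed alike is the allowance: the barrier at B3LYP/def2-SVP with the median added came within 0.9 kcal/mol of the barrier at B3LYP-D3(BJ)/def2-SVP in eight of ten or more of these steps. For this step too the sum came within the allowance: 60.3 kcal/mol, 0.3 kcal/mol from its barrier at B3LYP-D3(BJ)/def2-SVP; with nothing added the two barriers lie 0.0 kcal/mol apart; this step is itself among the 59 steps counted.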